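Read the groups at the reacting atoms straight off the drawing: `CC(C)[N:4]=[N+:8]=[N-:7].FC(F)(F)C[C:2]#[CH:9]>>CC(C)[n:4]1[n:8][n:7][cH:9][c:2]1CC(F)(F)F`. The step drawn here, read from left to right, is a 1,3-dipolar cycloaddition of an azide to an alkyne. The azide `CC(C)[N:4]=[N+:8]=[N-:7]` is a chain of three nitrogens. N4, at one end of the chain, carries the isopropyl group. N8, in the middle, bears a formal positive charge, and N7, at the free end, bears a formal negative charge. The alkyne `[CH:9]#[C:2]CC(F)(F)F` has its triple bond at the end of the molecule: C9 carries a hydrogen, and C2 carries a methylene group, which in turn carries the trifluoromethyl group. The product `CC(C)[n:4]1[n:8][n:7][cH:9][c:2]1CC(F)(F)F` is one molecule holding a five-membered ring of three nitrogens and two carbons. Two bonds are new on this side. N4-C2 joins the nitrogen bearing the isopropyl group to the alkyne carbon bearing the methylene group. N7-C9 joins the free end of the azide to the alkyne carbon bearing the hydrogen. No bond is gone outright. C2-C9, a triple bond on the left, is a ring bond on the right, and N4-N8 and N8-N7, drawn double in the azide, are ring bonds as well. The formal charges on N8 and N7 are gone on the product side. Throughout this class two molecules become one; for both reaction energies the reactant side's energy is taken off the product side's: a difference between the separate, relaxed molecules of the two sides; a single level serves throughout, B3LYP-D3(BJ)/def2-SVP in the gas phase, for geometries and harmonic frequencies too. This step's reaction energy is -76.7 kcal/mol in electronic energy and -71.5 kcal/mol with zero-point energy: a correction of +5.2 kcal/mol. Joining two molecules into one turns part of their free motion into vibrations; each vibration holds zero-point energy even at absolute zero, and the product side carries more of that energy. Class aside, over 22,029 computed steps in which two molecules become one, none larger than 28 non-hydrogen atoms, the median of the corrections is +4.5 kcal/mol and four in five fall between +3.4 kcal/mol and +5.6 kcal/mol; for a similar step of a class not counted here: add 4.5 kcal/mol to its electronic reaction energy; margin 1.1 kcal/mol. That margin comes from the classes counted, most of them cycloadditions, and holds less often outside them. In this class by itself 427 steps are counted: a median correction of +4.9 kcal/mol, with four in five from +4.3 kcal/mol to +5.3 kcal/mol; this step's own correction lies inside that range. On a further step of the class the estimate of the reaction energy with zero-point energy is its electronic reaction energy plus 4.9 kcal/mol, give or take 0.6 kcal/mol, as far as that range reaches from the median; the two margins come from how far the corrections scatter; the error of the level itself is in neither. On this step, by the count of molecules alone, -76.7 kcal/mol plus 4.5 kcal/mol gives -72.2 kcal/mol, 0.7 kcal/mol from the computed -71.5 kcal/mol: inside the count's margin of 1.1 kcal/mol. With the class's median instead, -76.7 kcal/mol plus 4.9 kcal/mol makes -71.8 kcal/mol, 0.3 kcal/mol away from the computed -71.5 kcal/mol, inside the class's margin of 0.6 kcal/mol; of the two the class's rule lands nearer.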